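Question: how do the two ketenes `CC(C)=C=O` and `CSC=C=O` join to `CS/C=C1\OC(=O)C1(C)C`, which of the new bonds changes first, where does the transition state lie, and how high is the barrier?

Answer. Start with the structures as drawn, `C[C:7](C)=[C:3]=O` and `CSC=[C:2]=[O:1]`. C7 carries two methyl groups and stands in a double bond to C3, and C3 carries its oxygen in a second double bond. C2 stands in a double bond to O1 and in a second double bond to a carbon that holds one hydrogen and the methylthio group. The sulfur sits one atom away from C2, and the two methyl groups sit directly on C7.

The product as drawn, `CS/C=[C:2]1/[C:7](C)(C)[C:3](=O)[O:1]1`, holds a four-membered ring. In that ring C7 is bonded to C2 and C3, and O1 is bonded to C2 and C3. C3 keeps its outer oxygen as a carbonyl group, and C7 keeps both methyl groups. The carbon with the methylthio group stays outside the ring, in its double bond to C2. Two bonds form, C7-C2 and C3-O1. C7-C3 drops to a single bond, and C2-O1 drops to a single bond. Each ketene thus spends one of its two adjacent double bonds, and the other stays as drawn.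

As drawn, from left to right, this step is a [2+2] cycloaddition of two ketenes to a 4-alkylidene beta-lactone (the diketene type).

The forecaster reasoned that the two methyl groups should make C7 the nucleophilic end of its ketene. It reasoned that C2 should be the electrophilic carbon of the other ketene. The forecaster thought that the sulfur group should help carry the negative charge arriving on O1 once C2 is attacked. Attack of C7 on C2 should therefore be the opening event. O1 would then swing onto C3 to close the ring, so C7-C2 should change before C3-O1. The forecaster pictured C3 as an acylium-type carbon and O1 as an enolate-type oxygen at that stage. The forecaster expected a path in two stages, with a flat region between them. The forecaster judged that the transition state should be central, with C7-C2 partly formed and the ring still open. It also reasoned that the twisted approach of two cumulenes should cost energy, while the methyl pair and the sulfur group should work against that cost.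

Now the calculation, followed from the reactant end. What follows is electronic energy at B3LYP-D3(BJ)/def2-SVP in the gas phase wherever nothing else is named, with each barrier counted from the complex of the two partners. By bond order is meant the Wiberg bond order in the IAO basis, by charge the IAO charge. The atoms to watch are C7 and C2 in one new bond, C3 and O1 in the other. The place to begin is the opening of the stretch in which these bonds change. 1% into the stretch of the path in which the bonds change, the electronic energy at B3LYP-D3(BJ)/def2-SVP in the gas phase stands at 9.7 kcal/mol above the complex of the two partners; C7-C2 is 2.46 Å long (bond order 0.10), C3-O1 is 2.93 Å long (0.02).

Which of the two new bonds moves first along the stretch? C7-C2 reaches half of its change at 30% of the stretch of the path in which the bonds change, and C3-O1 reaches half of its change at 74% of that stretch. On the sequence, the blind forecast that C7-C2 would change before C3-O1 along the path holds: along the path C3-O1 lags behind C7-C2.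

Where, then, is the top of the climb? The transition state lies at 48% of the stretch of the path in which the bonds change. At that saddle point, C7-C2 is further along than C3-O1 at the transition state. The blind forecast that the transition state would be central holds: judged by how far the bond changes have come, the transition state is central.

How high is that saddle point? The calculation finds a barrier of 19.4 kcal/mol in electronic energy above the complex of the two partners at B3LYP-D3(BJ)/def2-SVP in the gas phase. Set beside it stands a barrier of 20.0 kcal/mol in electronic energy above the complex of the two partners at ωB97M-V/def2-TZVP//B3LYP-D3(BJ)/def2-SVP in the gas phase. As to the height, the blind forecast of 24.0 kcal/mol for the barrier in electronic energy above the complex of the two partners at B3LYP-D3(BJ)/def2-SVP in the gas phase lies 4.6 kcal/mol over the calculated value.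

The next place to look is the ring closure at C3 and O1. 74% into the stretch of the path in which the bonds change, the electronic energy at B3LYP-D3(BJ)/def2-SVP in the gas phase stands at 9.5 kcal/mol above the complex of the two partners; C7-C2 is 1.54 Å long (bond order 0.90), C3-O1 is 1.88 Å long (0.51). The point at 74% of that stretch is not the path's end: its energy stands 34.9 kcal/mol above the minimum at the product end of the path. The step has a reaction energy in electronic energy between the minima at the two ends of the path at B3LYP-D3(BJ)/def2-SVP in the gas phase that comes to -25.4 kcal/mol.

How many stages does the path run in? The blind forecast that the path would run in two stages does not hold: the path runs in one stage.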